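The bonds to be made and broken carry their labels in `C[C:7](=O)[O:3]/[CH:8]=[N:1]/N>>C[C:7](=O)[N:1](N)[CH:8]=[O:3]`. C7-N1 forms and C7-O3 breaks. In this step, as in every member of its class, a carbon-nitrogen bond forms, a carbon-oxygen bond breaks, a carbon-oxygen single bond becomes a double bond and a carbon-nitrogen double bond becomes a single bond; the members are steps that start from one molecule, all from two public data sets and recomputed here. In the steps of one class the same bonds change and the same ones share an atom; the members have at most 9 non-hydrogen atoms.

What is the reactant? It is a single open-chain molecule. C7 is a carbonyl carbon: it bears a methyl group and a doubly bonded oxygen, and its third substituent is O3. O3 is the oxygen that links C7 to C8. C8 bears one hydrogen and is doubly bonded to N1. N1 bears an amino group and no hydrogen.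

Which unit changes its place? It is the acetyl group built on C7, which leaves O3 for N1, two atoms that both stand on C8.

What shape do the reacting atoms take on the way? At the saddle point C7, O3, C8 and N1 form a ring of four atoms, taken in that order round the ring.

What is new in the product? N1 now bears three substituents: the acetyl group, the amino group and C8. C8 is a formyl carbon, with its hydrogen and with O3 as its carbonyl oxygen.

Gas phase, electronic energies, barriers from the minimum at the reactant end of the path; the geometries come from B3LYP-D3(BJ)/def2-SVP. This step's barrier is 21.9 kcal/mol at B3LYP-D3(BJ)/def2-SVP and 22.0 kcal/mol at ωB97M-V/def2-TZVP: it moves by +0.1 kcal/mol. Eight of ten of the 50 steps of its class computed alike show a move between +0.1 kcal/mol and +4.7 kcal/mol, with a median of +1.5 kcal/mol: this step lies at the lower edge of that span. The class's median move, +1.5 kcal/mol, is smaller than the allowance, so it is the allowance that counts; what carries over to a next step computed alike is the barrier at B3LYP-D3(BJ)/def2-SVP plus the class's median, with an allowance of 3.2 kcal/mol, as an estimate of the barrier at ωB97M-V/def2-TZVP: it held in eight of ten or more of these steps. If nothing is added, this step's barrier at B3LYP-D3(BJ)/def2-SVP is 0.1 kcal/mol off the one at ωB97M-V/def2-TZVP; the class's median added gives a sum of 23.4 kcal/mol, 1.4 kcal/mol away: within the allowance; for this one step adding the median widens the miss. This step belongs to the 50 steps counted.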